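Can you show me where a hydrogen of the methyl group in this bromophenyl triene can shift to, and how high each route lies?

Gladly, and we start with the drawing, `Brc1ccc([C:8](=[CH:1]/[CH:7]=[CH2:11])/[CH:4]=[CH:10]\[CH3:5])cc1`. C8 carries the para-bromophenyl ring and stands at the branch point of the chain. From C8 a double bond runs to C1, C7 is attached to C1, and C7 ends in a double bond to the methylene carbon C11. On the other side C8 is joined to C4, C4 is double-bonded to C10, and C10 carries the methyl carbon C5, which holds the migrating hydrogen H5. The aryl ring therefore sits on C8, in the middle of the conjugated chain, and every other chain carbon bears hydrogen alone.

Two paths leave this one structure. Both break the same bond, H5-C5. In both, C5-C10 rises to a double bond, C10-C4 drops to a single bond, C4-C8 rises to a double bond and C8-C1 drops to a single bond. The paths part at the place where the hydrogen lands. The one-seven hydrogen shift carries H5 to C11: H5-C11 forms, C1-C7 rises to a double bond and C7-C11 drops to a single bond. Written out with its labels, this path is `Brc1ccc([C:8](=[CH:1]/[CH:7]=[CH2:11])/[CH:4]=[CH:10]\[CH3:5])cc1>>Brc1ccc([C:8](/[CH:1]=[CH:7]\[CH3:11])=[CH:4]/[CH:10]=[CH2:5])cc1`. Its product, `C=C/C=C(\C=C/C)c1ccc(Br)cc1`, is drawn the same as the reactant, with C11 as the new methyl carbon and C5 as the new methylene end. The one-five hydrogen shift carries H5 to C1: H5-C1 forms, and C1 ends up as a saturated carbon between C8 and the vinyl group, in `C=C/C=C(\CC=C)c1ccc(Br)cc1`.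

Here is what a forecaster would expect from the structures alone, with no numbers at hand. The forecaster reasoned that the one-five shift would need C5 and C1 bent toward each other in a roughly flat cyclic array, and that this would be awkward in an open chain. The forecaster pictured the one-seven shift as a triene twisting into a helix, which would let the hydrogen pass from one face to the other. It reasoned that the longer conjugated path should spread the transition state better. The forecaster expected that the one-seven path would have the lower barrier and that the gap between the two would be of a definite size.

Energies are given in electronic energy at ωB97M-V/def2-TZVP//B3LYP-D3(BJ)/def2-SVP in the gas phase, unless something else is named, and a barrier is counted from the reactant at its lowest located minimum. The blind forecast that the one-seven hydrogen shift to EZ-alkenes path would have the lower barrier holds: the barrier in electronic energy above the reactant at its lowest located minimum at ωB97M-V/def2-TZVP//B3LYP-D3(BJ)/def2-SVP in the gas phase on the one-five hydrogen shift to E-alkene path, 40.5 kcal/mol, is higher than that on the one-seven hydrogen shift to EZ-alkenes path, 27.2 kcal/mol. As for the size of the separation, the blind forecast of 6.0 kcal/mol for the gap by which the one-seven hydrogen shift to EZ-alkenes path would lie below the other, both barriers taken in electronic energy above the reactant at its lowest located minimum at ωB97M-V/def2-TZVP//B3LYP-D3(BJ)/def2-SVP in the gas phase, came out 7.3 kcal/mol too small.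

Now to the saddle points, one path at a time. The one-seven path reaches its transition state with lengths of 1.37 Å for H5-C11 and 1.37 Å for H5-C5 at the transition state of the one-seven hydrogen shift to EZ-alkenes path. Moving to the other path, the transition state has lengths of 1.46 Å for H5-C1 and 1.42 Å for H5-C5 at the transition state of the one-five hydrogen shift to E-alkene path. Bond orders are Wiberg bond orders in the IAO basis and charges are IAO charges, at B3LYP-D3(BJ)/def2-SVP. H5-C5 and H5-C11 are about equally far along at the transition state of the one-seven hydrogen shift to EZ-alkenes path, and H5-C5 and H5-C1 are about equally far along at the transition state of the one-five hydrogen shift to E-alkene path. The transition state is central in both paths.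

With both saddle points in view, the two routes can be set side by side. The one-seven hydrogen shift to EZ-alkenes path is favoured over the one-five hydrogen shift to E-alkene path, of the paths computed. In numbers, the barrier in electronic energy above the reactant at its lowest located minimum at ωB97M-V/def2-TZVP//B3LYP-D3(BJ)/def2-SVP in the gas phase of the one-five hydrogen shift to E-alkene path lies 13.3 kcal/mol above that of the one-seven hydrogen shift to EZ-alkenes path.

What differs between the two saddle points? The bond being broken is a good place to look: H5-C5 at the transition state of the one-seven hydrogen shift to EZ-alkenes path, 1.37 Å, is shorter than that bond at the transition state of the one-five hydrogen shift to E-alkene path, 1.42 Å. On the charges, the two paths are about the same in the charge on H5 and the charge on C5, all at the transition state. For the carbon that receives the hydrogen, the calculation has C11 with a charge of -0.33 e at the transition state of the one-seven hydrogen shift to EZ-alkenes path, beside C1 with a charge of -0.22 e at the transition state of the one-five hydrogen shift to E-alkene path. Turning to the products, the reaction energy in electronic energy between the separate, relaxed molecules of the two sides at ωB97M-V/def2-TZVP//B3LYP-D3(BJ)/def2-SVP in the gas phase on the one-five hydrogen shift to E-alkene path, 4.1 kcal/mol, is higher than that on the one-seven hydrogen shift to EZ-alkenes path, 0.0 kcal/mol. Then comes the pair of barriers from the geometry calculation: the barrier in electronic energy above the reactant at its lowest located minimum at B3LYP-D3(BJ)/def2-SVP in the gas phase on the one-seven hydrogen shift to EZ-alkenes path, 20.8 kcal/mol, is lower than that on the one-five hydrogen shift to E-alkene path, 37.5 kcal/mol.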